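`CC[C:1]#[N+:7][CH2-:2].C/[CH:3]=[N:4]/C>>CC[C:1]1=[N:7][CH2:2][N:4](C)[C@@H:3]1C`

`[CH:1]#[N+:7][CH2-:2].C/[CH:3]=[N:4]/C>>C[C@H:3]1[CH:1]=[N:7][CH2:2][N:4]1C`

Taken from left to right as drawn, the one reaction is a 1,3-dipolar cycloaddition of a nitrile ylide to an imine and so is the other.

Single change between the two: the ethyl member has an ethyl group on C1 where the hydrogen member has a hydrogen atom. Left-hand side, both members: two molecules. One is the ylide, with C1 triple-bonded to N7 and N7 joined to the methylene carbon C2; formal plus on N7, formal minus on C2. The other is the imine, with C3 double-bonded to N4. Right-hand side, both members: one uncharged molecule holding a five-membered ring. Ring order: C1, C3, N4, C2, N7, back to C1. New on the right are two bonds: C1-C3 forms and C2-N4 forms. C3-N4 drops to a single bond, and the ylide's triple bond is a double bond in the ring. The changed group is on C1 on both sides, so it sits directly on an atom whose bonds change.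

Right-hand side less left-hand side, taken between the separate, relaxed molecules of the two sides: that is either member's reaction energy; structures are not part of the comparison: reactants and products are the gas-phase ones in both media; the level B3LYP-D3(BJ)/def2-SVP and electronic energy are common to the four reaction energies; a difference of 1.0 kcal/mol or less is too close to call; above that, the lower reaction energy is the more negative or less positive one.

For the reaction energy in the gas phase the calculation returns -62.1 kcal/mol for the ethyl member and -59.9 kcal/mol for the hydrogen member; the ethyl member's reaction energy is the lower of the two, by 2.2 kcal/mol.

Taken in a conductor-like polarizable continuum model of acetonitrile, the reaction energy is -60.5 kcal/mol in the ethyl member's case and -58.1 kcal/mol in the hydrogen member's, so that the ethyl member lies 2.4 kcal/mol lower.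

The difference, the hydrogen member's reaction energy less the ethyl member's, is itself a reaction energy: that of a formal exchange, the hydrogen member's reaction run forwards and the ethyl member's run backwards.

Putting the conductor-like model of acetonitrile in place of the gas phase shifts the ethyl member's reaction energy by +1.6 kcal/mol and the hydrogen member's by +1.8 kcal/mol; the difference between the two changes by 0.2 kcal/mol, from +2.2 kcal/mol to +2.4 kcal/mol.

From 41 reactions of this class 41 pairs were formed and counted: a pair's difference changes by a median of 0.4 kcal/mol, against 1.6 kcal/mol for a reaction energy alone, both as sizes; in eight pairs out of ten the change is 0.8 kcal/mol or less; a lower member is named in the gas phase in 35 pairs; in the conductor-like model of acetonitrile that member stays lower in 35, gives way in none, and the call is too close in none; this pair was itself counted.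

If a further pair from the class is to be judged, the difference in the conductor-like model of acetonitrile can be put equal to the one in the gas phase, a rule that is off by 0.8 kcal/mol or less eight times out of ten; of the 35 ranked pairs the ranking survives in 35; the 0.4 kcal/mol of a difference compares with 1.6 kcal/mol for a reaction energy on its own: at least double; whether the continuum model is right in itself, these counts do not say.

For this pair the rule is off by 0.2 kcal/mol, a miss within the 0.8 kcal/mol that covers eight pairs in ten; and the ethyl member keeps the lower reaction energy from the gas phase to the conductor-like model of acetonitrile.

How often such an estimate holds was counted on some computed cases of the class; for further cases it may hold less often.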